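`C[C:2]1=[C:4](C)[CH2:1][N:8]=[N:9][CH2:3]1`

Two bonds have to break: C1-N8 and C3-N9. The double bond between N8 and N9 then becomes the triple bond of the nitrogen molecule. On the carbon side, C1-C4 rises to a double bond, C2-C3 rises to a double bond, and C4-C2 drops to a single bond. What stays behind is a chain of four carbons with a double bond at each end. Written out for the methyl member, the whole change is `C[C:2]1=[C:4](C)[CH2:1][N:8]=[N:9][CH2:3]1>>C[C:2]([C:4](C)=[CH2:1])=[CH2:3].[N:8]#[N:9]`.

Every reactant is a six-membered ring as drawn, running C1, C4, C2, C3, N9, N8 and back to C1, with C1 and C3 as the two methylene carbons that hold the nitrogens. All four members carry a methyl group on C2. What changes is the group on C4. The methyl member is `CC1=C(C)CN=NC1`, the chloro member `CC1=C(Cl)CN=NC1`, the trifluoromethyl member `CC1=C(C(F)(F)F)CN=NC1` and the fluoro member `CC1=C(F)CN=NC1`.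

C4 is bonded straight to C1, so the varied group stands on the neighbour of a carbon that has to let go of nitrogen. C3 has C2 as its neighbour, and C2 bears the same methyl group throughout. In the methyl member both double-bond carbons bear a methyl group. In the other three members the two sides differ. By the atom that is attached to C4, the members fall into two pairs: methyl and trifluoromethyl reach C4 through a carbon, chloro and fluoro through a halogen atom.

How high is the climb out of the ring in each case? Does a group attached through a halogen stand apart from one attached through carbon? And once the two sides of the ring differ, do the two carbon-nitrogen bonds still go evenly?

The barriers come next. Unless something else is named, an energy here is an electronic energy at ωB97M-V/def2-TZVP on geometries from B3LYP-D3(BJ)/def2-SVP in the gas phase, and a barrier is counted from the reactant at its lowest located minimum. Setting one carbon-bound group beside one halogen, the barrier in electronic energy above the reactant at its lowest located minimum at ωB97M-V/def2-TZVP//B3LYP-D3(BJ)/def2-SVP in the gas phase for the methyl member, 15.0 kcal/mol, and that for the chloro member, 14.1 kcal/mol, are about the same. The remaining two make a second comparison of the same kind: the barrier in electronic energy above the reactant at its lowest located minimum at ωB97M-V/def2-TZVP//B3LYP-D3(BJ)/def2-SVP in the gas phase for the trifluoromethyl member, 13.5 kcal/mol, and that for the fluoro member, 13.7 kcal/mol, are about the same. Over all four, the calculation spans a range of 1.5 kcal/mol between the lowest and the highest value of the barrier in electronic energy above the reactant at its lowest located minimum at ωB97M-V/def2-TZVP//B3LYP-D3(BJ)/def2-SVP in the gas phase in the series. Next to that stands a range of 1.3 kcal/mol between the lowest and the highest value of the barrier in electronic energy above the reactant at its lowest located minimum at B3LYP-D3(BJ)/def2-SVP in the gas phase in the series.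

What else changes from member to member? The products differ only in the group on C4 of the diene, beside the new double bond to C1. Does the reaction energy change along with the barrier? In rising order of the reaction energy in electronic energy between the separate, relaxed molecules of the two sides at ωB97M-V/def2-TZVP//B3LYP-D3(BJ)/def2-SVP in the gas phase: the fluoro member, -38.9 kcal/mol; the methyl member, -36.0 kcal/mol, and the chloro member, -35.7 kcal/mol, and the trifluoromethyl member, -35.5 kcal/mol, about the same.

Now the transition state itself. Bond orders are Wiberg bond orders in the IAO basis and charges are IAO charges, at B3LYP-D3(BJ)/def2-SVP. How far has the loss of nitrogen come at that point? The transition state is early in all four members. C1-N8 stands on the side of the varied group, and its length comes next. In rising order of the length of C1-N8 at the transition state: the trifluoromethyl member, 1.78 Å; the chloro member, 1.83 Å, and the methyl member, 1.83 Å, about the same; the fluoro member, 1.88 Å.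

And what of C3-N9, on the other side of the ring? With a methyl group on C4, C1-N8 at the transition state of the methyl member, 1.83 Å, and C3-N9, 1.83 Å, are about the same, and C1-N8 and C3-N9 are about equally far along at the transition state of the methyl member. With a halogen on C4, C1-N8 at the transition state of the chloro member, 1.83 Å, and C3-N9, 1.84 Å, are about the same, and at the transition state of the chloro member, C3-N9 and C1-N8 are about equally far along. With three fluorines on the group at C4, C3-N9 at the transition state of the trifluoromethyl member, 1.88 Å, is longer than C1-N8, 1.78 Å. With the other halogen on C4, C3-N9 at the transition state of the fluoro member, 1.80 Å, is shorter than C1-N8, 1.88 Å, and at the transition state of the fluoro member, C1-N8 and C3-N9 are about equally far along.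

C1 and C3 are the two carbons that part from nitrogen, and one more quantity can be read at each of them. Do their charges shift from member to member? The computed charges begin with -0.22 e on C1 at the transition state of the methyl member and -0.22 e on C3. The same two atoms then carry -0.23 e on C1 at the transition state of the chloro member and -0.21 e on C3. With a carbon on C4 again, the pair stands at -0.20 e on C1 at the transition state of the trifluoromethyl member and -0.23 e on C3. The pair then reads -0.26 e on C1 at the transition state of the fluoro member and -0.21 e on C3.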